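Which bonds are new and which are gone in the step `FC(F)[C:1]#[N+:7][S-:9].[CH2:6]=[O:8]>>FC(F)[C:1]1=[N:7][S:9][O:8][CH2:6]1`? On the left, C1 carries a difluoromethyl group and is triply bonded to N7, which bears a formal positive charge and holds S9, the atom with the formal negative charge. The other molecule, formaldehyde, has a methylene carbon, C6, doubly bonded to O8. The step drawn here, read from left to right, is a 1,3-dipolar cycloaddition of a nitrile sulfide to a carbonyl group. This way round is one of two ways in which these two partners could add; calculation alone does not settle which way such partners take in an experiment. Two bonds form: C1-C6 joins the nitrile sulfide's carbon to the methylene carbon, and S9-O8 joins its sulfur to the carbonyl oxygen. No pair of bonded atoms comes apart. C6-O8 drops to a single bond, and C1-N7 is drawn as a double bond in the product. That product is a neutral five-membered ring of C1, N7, S9, O8 and C6, in which the formal charges on N7 and S9 are gone. All energies are electronic energies in the gas phase; a reaction energy is the difference between the separate, relaxed molecules of the two sides; both levels are run on one set of geometries, from B3LYP-D3(BJ)/def2-SVP. This step's reaction energy reads -27.3 kcal/mol at B3LYP-D3(BJ)/def2-SVP and -29.2 kcal/mol at B3LYP-D3(BJ)/def2-TZVP: the reaction energy shifts by -1.9 kcal/mol. Among the 63 steps counted for this class, the same change of level shifts the reaction energy by +2.9 kcal/mol in the median, by +2.2 kcal/mol to +3.5 kcal/mol in eight of ten; this step is not among those counted; it lies under that span. With a further step of this class in hand, the estimate of the reaction energy at B3LYP-D3(BJ)/def2-TZVP is the value at B3LYP-D3(BJ)/def2-SVP plus 2.9 kcal/mol, with a margin of 0.7 kcal/mol, as far as that span reaches from the median; the margin is on the shift between the two levels alone, not on how accurate either level is. On this step: -27.3 kcal/mol plus 2.9 kcal/mol gives -24.4 kcal/mol, where B3LYP-D3(BJ)/def2-TZVP gives -29.2 kcal/mol; the difference, 4.8 kcal/mol, is outside the margin. This step's reaction energy is better taken from ωB97M-V/def2-TZVP, which on the same geometries gives -39.3 kcal/mol.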